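The forecaster's first thought, I imagine, was that hydrogen would leave while the small ring opens, all in one cyclic motion. Let me lay out what I can read from the drawing before I follow that reasoning.

The reactant is `C=CC1(N)OC1C`, with labels `C=[CH:9][C:1]1(N)O[CH:2]1[CH3:5]`. I see a three-membered ring made of C1, C2 and an oxygen. C1 carries an amino group and a vinyl group. The inner vinyl carbon is C9, and it bears H9. C2 carries a methyl group, whose carbon is C5, and H5 is one of its hydrogens. The products are `C=C=C(N)OC=C` and `[H][H]`.

I commit to the bookkeeping. C1-C2 breaks. C5-H5 breaks. C9-H9 breaks. H9-H5 forms. C2-C5 rises to a double bond. C1-C9 rises to a double bond. The oxygen stays bonded to both C1 and C2, and so it ends as the bridge between two unsaturated carbon chains. The reacting atoms make a ring of six atoms at the saddle point.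

Now the forecast. The forecaster reasoned that three sigma bonds would have to go in one step for only one new sigma bond. It reasoned that the two hydrogens would have to be brought close while their carbons move apart. Such an extrusion of hydrogen was expected to be costly. The forecaster thought the amino group and the oxygen would help the carbon C1, and it thought the opening of the small ring would take something off the cost. The guessed barrier should therefore stand above that of ordinary pericyclic rearrangements, yet the forecaster expected it to stay under that of an analogue with no small ring to open.

On geometry, the forecaster reasoned that the ring bond would cleave readily once the hydrogen transfer is going. It expected that bond to be largely gone at the saddle point. The hydrogen-hydrogen distance was expected to be longer than in the free molecule but already bonding. From these two points the forecaster concluded that the saddle point would lie on the late side.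

Now I turn to the calculation, geometry first. I start with the ring bond. The optimised structures have C1-C2 at 1.49 Å at the reactant end of the path and C1-C2 at 2.11 Å at the transition state. For this bond, the forecast of 2.15 Å for C1-C2 was 0.04 Å too long, which counts as a hit.

Next, the two hydrogens. At the saddle point I find H9-H5 at 0.96 Å, and the path ends with H9-H5 at 0.76 Å at the product end of the path. The blind forecast of 1.05 Å for H9-H5 at the transition state was 0.09 Å too long, which counts as a hit.

The two carbon-hydrogen bonds complete the picture. The methyl one goes from C5-H5 at 1.10 Å at the reactant end of the path to C5-H5 at 1.73 Å at the transition state. The vinyl one goes from C9-H9 at 1.09 Å at the reactant end of the path to C9-H9 at 1.41 Å at the transition state.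

How far has each bond come? I need a convention here: bond orders are Wiberg bond orders in the IAO basis and charges are IAO charges, at B3LYP-D3(BJ)/def2-SVP. In these terms, C1-C2 has covered 80% of the way to its product bond order at the transition state, and H9-H5 has covered 49% of the way to its product bond order. For the bonds to hydrogen, C5-H5 has covered 73% of the way to its product bond order, and C9-H9 has covered 54% of the way to its product bond order. The two bonds that become double show a C2-C5 bond order of 1.64 and a C1-C9 bond order of 1.36. As for the sequence, along the path C1-C2 changes before H9-H5, and the path has a single stage. Over the whole set, on average the four forming and breaking bonds stand at 64% of their change in bond order at the transition state. On where the saddle point sits, the blind forecast that the transition state would be late holds: the transition state is late.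

Energy is what remains. Another convention is needed: barriers are counted from the minimum at the reactant end of the path; unless something else is named they are given in electronic energy, in the gas phase, at ωB97M-V/def2-TZVP//B3LYP-D3(BJ)/def2-SVP. From end to end, the calculation gives a reaction energy of 47.4 kcal/mol in electronic energy between the minima at the two ends of the path at ωB97M-V/def2-TZVP//B3LYP-D3(BJ)/def2-SVP in the gas phase. How high is the climb? The geometry level itself has a barrier in electronic energy above the minimum at the reactant end of the path at B3LYP-D3(BJ)/def2-SVP in the gas phase that comes to 81.7 kcal/mol. A second functional returns a barrier in electronic energy above the minimum at the reactant end of the path at M06-2X/def2-TZVP//B3LYP-D3(BJ)/def2-SVP in the gas phase that comes to 94.0 kcal/mol. The reference level yields a barrier in electronic energy above the minimum at the reactant end of the path at ωB97M-V/def2-TZVP//B3LYP-D3(BJ)/def2-SVP in the gas phase that comes to 94.2 kcal/mol. Against that number, the blind forecast of 72.0 kcal/mol for the barrier in electronic energy above the minimum at the reactant end of the path at ωB97M-V/def2-TZVP//B3LYP-D3(BJ)/def2-SVP in the gas phase was 22.2 kcal/mol too low.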